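Reading the labels off `O=[C:6]=[CH:4]F.CCO[CH:1]=[CH2:5]>>CCO[C@H:1]1[C@H:4](F)[C:6](=O)[CH2:5]1`, the bonds to make are C4-C1 and C6-C5, and the bonds to take from double to single are C4-C6 and C5-C1. The step drawn here, read from left to right, is a [2+2] cycloaddition of a ketene with an alkene to a cyclobutanone.

Note to self: get each partner straight. The ketene partner, `O=[C:6]=[CH:4]F`, is fluoroketene. C6 is its middle carbon, double-bonded to oxygen on one side and to C4 on the other, and it bears no hydrogen. C4 carries the fluorine and one hydrogen. The alkene partner, `[CH2:5]=[CH:1]OCC`, is ethyl vinyl ether. Its C1 carries the ethoxy oxygen and one hydrogen, and C5 is the methylene end with two hydrogens. C1-C5 is the one carbon-carbon double bond in that molecule.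

Now the pairing of atoms. C4, the carbon with fluorine, pairs with C1, the carbon with ethoxy. C6, the middle ketene carbon, pairs with C5, the methylene end. C4-C1 forms. C6-C5 forms. C4-C6 drops to a single bond. C5-C1 drops to a single bond. The carbon-oxygen double bond at C6 stays as drawn, the ethoxy group stays whole, and no atom leaves either partner.

What is new in `CCO[C@@H:1]1[CH2:5][C:6](=O)[C@H:4]1F` is a four-membered carbon ring running C1, C4, C6, C5, with the ketone at C6, fluorine and ethoxy on the neighbouring ring atoms C4 and C1, and stereocentres at C1 and C4 as drawn.

Barriers from the separated molecules, in electronic energy, in the gas phase, on geometries optimised at B3LYP-D3(BJ)/def2-SVP. From M06-2X/def2-TZVP to ωB97M-V/def2-TZVP this step's barrier goes from 7.3 kcal/mol to 7.4 kcal/mol: by +0.1 kcal/mol. The 87 steps of its class computed alike show +0.1 kcal/mol in the median for that change, eight of ten between -0.5 kcal/mol and +0.5 kcal/mol: this step lies inside that span. Between M06-2X/def2-TZVP and ωB97M-V/def2-TZVP the class's median move is small, +0.1 kcal/mol: on a next step of this class computed alike it is the allowance that counts: 0.6 kcal/mol around the barrier at M06-2X/def2-TZVP with the median added, as in eight of ten or more of these steps. On this step itself 7.3 kcal/mol with the median added gives 7.4 kcal/mol, 0.0 kcal/mol from the 7.4 kcal/mol at ωB97M-V/def2-TZVP: within that allowance; without the median added the miss is 0.1 kcal/mol; this step is one of the 87 steps counted.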